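`C[S:1][O:2][C@H:8](c1ncco1)[C:4]#[CH:9]`

The ring of five reacting atoms at the saddle point of this step is made up of S1, O2, C8, C4 and C9, and it belongs to the reaction `C[S:1][O:2][C@H:8](c1ncco1)[C:4]#[CH:9]>>C[S@:1]([CH:9]=[C:4]=[CH:8]c1ncco1)=[O:2]`.

As drawn, from left to right, this step is a [2,3]-sigmatropic rearrangement of a propargylic sulfenate to an allenyl sulfoxide.

In the reactant, S1 carries a methyl group and is bonded to O2, and O2 is bonded to C8. C8 carries the oxazole ring and is bonded to C4, and a triple bond joins C4 to the terminal carbon C9. Going to the product, C9-S1 forms and C8-O2 breaks. O2-S1 rises to a double bond, and C4-C8 rises to a double bond. The link between C4 and C9, drawn triple on the left, is drawn double on the right. S1 then carries the methyl group, O2 and C9.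

The saddle point and the minima on both sides were optimised at B3LYP-D3(BJ)/def2-SVP, and every other level here is a single point on those structures. How high is the barrier at each level? By how much, and in which direction, does each level shift it from the value at the geometry's own level? What reaction energy does each level give? For the energies that answer these questions, what follows is electronic energy at B3LYP-D3(BJ)/def2-SVP in the gas phase, with each barrier counted from the minimum at the reactant end of the path, wherever nothing else is named.

The shifts come ahead of the barriers, and the levels are taken by name, one functional after another, one basis set after another. From B3LYP-D3(BJ)/def2-SVP to B3LYP/6-31G(d)//B3LYP-D3(BJ)/def2-SVP the barrier, counted from the minimum at the reactant end of the path, moves by 0.3 kcal/mol: the two values count as about the same; both barriers are in electronic energy in the gas phase. For the second single point, from B3LYP-D3(BJ)/def2-SVP to B3LYP/def2-SVP//B3LYP-D3(BJ)/def2-SVP the barrier, counted from the minimum at the reactant end of the path, moves by 0.9 kcal/mol: the two values count as about the same; both barriers are in electronic energy in the gas phase. A different functional enters next: from B3LYP-D3(BJ)/def2-SVP to PBE0-D3(BJ)/def2-TZVP//B3LYP-D3(BJ)/def2-SVP the barrier, counted from the minimum at the reactant end of the path, falls by 2.8 kcal/mol; both barriers are in electronic energy in the gas phase. The remaining two single points share a third functional. From B3LYP-D3(BJ)/def2-SVP to ωB97X-D/6-311+G(d,p)//B3LYP-D3(BJ)/def2-SVP the barrier, counted from the minimum at the reactant end of the path, rises by 5.7 kcal/mol; both barriers are in electronic energy in the gas phase. With the other basis set of that pair, from B3LYP-D3(BJ)/def2-SVP to ωB97X-D/def2-SVP//B3LYP-D3(BJ)/def2-SVP the barrier, counted from the minimum at the reactant end of the path, rises by 7.9 kcal/mol; both barriers are in electronic energy in the gas phase.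

The barriers themselves come in the same order, opening with the geometry's own level. The step has a barrier of 16.2 kcal/mol above the minimum at the reactant end of the path, in electronic energy at B3LYP-D3(BJ)/def2-SVP in the gas phase. The first single point gives a barrier of 15.9 kcal/mol above the minimum at the reactant end of the path, in electronic energy at B3LYP/6-31G(d)//B3LYP-D3(BJ)/def2-SVP in the gas phase. The second gives a barrier of 17.1 kcal/mol above the minimum at the reactant end of the path, in electronic energy at B3LYP/def2-SVP//B3LYP-D3(BJ)/def2-SVP in the gas phase. The single point with the second functional yields a barrier of 13.4 kcal/mol above the minimum at the reactant end of the path, in electronic energy at PBE0-D3(BJ)/def2-TZVP//B3LYP-D3(BJ)/def2-SVP in the gas phase. Of the final pair, one single point yields a barrier of 21.9 kcal/mol above the minimum at the reactant end of the path, in electronic energy at ωB97X-D/6-311+G(d,p)//B3LYP-D3(BJ)/def2-SVP in the gas phase. The other yields a barrier of 24.1 kcal/mol above the minimum at the reactant end of the path, in electronic energy at ωB97X-D/def2-SVP//B3LYP-D3(BJ)/def2-SVP in the gas phase.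

Now the reaction energies, again with the geometry's own level at the head. The step has a reaction energy of -1.3 kcal/mol between the minima at the two ends of the path, in electronic energy at B3LYP-D3(BJ)/def2-SVP in the gas phase. Next comes a reaction energy of -5.9 kcal/mol between the minima at the two ends of the path, in electronic energy at B3LYP/6-31G(d)//B3LYP-D3(BJ)/def2-SVP in the gas phase. The second single point gives a reaction energy of -1.9 kcal/mol between the minima at the two ends of the path, in electronic energy at B3LYP/def2-SVP//B3LYP-D3(BJ)/def2-SVP in the gas phase. The second functional yields a reaction energy of -16.5 kcal/mol between the minima at the two ends of the path, in electronic energy at PBE0-D3(BJ)/def2-TZVP//B3LYP-D3(BJ)/def2-SVP in the gas phase. The final pair opens with a reaction energy of -2.3 kcal/mol between the minima at the two ends of the path, in electronic energy at ωB97X-D/6-311+G(d,p)//B3LYP-D3(BJ)/def2-SVP in the gas phase. It closes with a reaction energy of 1.6 kcal/mol between the minima at the two ends of the path, in electronic energy at ωB97X-D/def2-SVP//B3LYP-D3(BJ)/def2-SVP in the gas phase.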